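The bonds to be made and broken, by atom label, are read from this reaction: `C[Si](C)(C)[C:6](=[CH2:7])[N-:4][N+:9]#[C:3]C>>C[Si](C)(C)[C:6]1=[N:4][N:9]=[C:3](C)[CH2:7]1`. Here C3-C7 is the one bond to be made, and N4-C6, C6-C7 and C3-N9 are the bonds whose drawn order changes.

As drawn, from left to right, this step is a 1,5-electrocyclisation of an N-vinyl nitrile imine.

What is the reactant? Its reacting part is an open chain of five atoms: C7, C6, N4, N9 and C3, in that order. C7 is a methylene end, joined by a double bond to C6. C6 is joined by a single bond to N4, which has the formal negative charge. N4 is joined by a single bond to N9, which has the formal positive charge, and N9 is joined by a triple bond to C3.

What is the product? It is a neutral five-membered ring of C6, N4, N9, C3 and C7, with a formal charge on none of its atoms. Its double bonds are N4-C6 and C3-N9, and C7 is a ring methylene between C3 and C6.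

What happens to each bond? C3 and C7 are the two ends of the chain, so C3-C7 closes the ring as a new bond. N4-C6 rises to a double bond. C6-C7 drops to a single bond. C3-N9 drops to a double bond from the triple bond of the reactant. N4-N9 is drawn as a single bond on both sides. Every pair of atoms bonded in the reactant stays bonded in the product, so in the drawing no bond breaks outright.

What stands at the reacting atoms? C6 bears a trimethylsilyl group, bonded through silicon, and keeps it in the product. That group therefore stands on the neighbour of C7, one of the two carbons of the new bond. C3 bears a methyl group and keeps it as well. C7 bears two hydrogens and, in the reactant, is bonded to C6 alone. N4 and N9 bear no group in either structure: each is bonded to its neighbours in the chain and to nothing else.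

How far along its path does the saddle point of this step lie, and where does that stand among its like?

Counted from the minimum at the reactant end of the path, the energies are electronic, at B3LYP-D3(BJ)/def2-SVP in the gas phase; how far a bond has come is measured by the share made of its change in Wiberg bond order from end to end of the path. 16.7 kcal/mol is the barrier, -39.8 kcal/mol the reaction energy. At the saddle point C3-C7 measures 2.40 Å (bond order 0.32).

The forming bond has come 26% of its way at the saddle point; the 104 steps of its class computed alike show a median of 26%, eight of ten between 25% and 28%: this step lies at that median. Cut in two at their median reaction energy, -39.9 kcal/mol, these steps stand so: the more downhill half has its saddle points at a median of 26%, the other half at 27%: within a point of each other: in this class the two halves do not part; this step is of the less downhill half. Three classes, computed alike and ordered by their median reaction energies, each with that median and, behind it, the median of how far the bonds have come at its saddle points: this step's own class, 104 steps: -39.9 kcal/mol, 26%; 70 steps of the kind a ring closure of an alpha-diazoimine to a 1,2,3-triazole: -21.4 kcal/mol, 20%; 198 steps of the kind a retro-Diels-Alder loss of an alkyne from a 7-oxanorbornadiene to a furan: +11.1 kcal/mol, 60%. A next step of this step's class has 2 points to allow for around the class's median: eight of ten or more of its steps keep within that. On the same geometries the more reliable ωB97M-V/def2-TZVP gives this step a reaction energy of -51.1 kcal/mol. At ωB97M-V/def2-TZVP the median reaction energy for this step's class would be about -51 kcal/mol in place of -39.9 kcal/mol.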